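We begin with what a forecaster can see at this board: the structures as drawn and the list of bonds that change. What stays hidden from that eye is every number of the calculation, so there is no length, no bond order and no energy to lean on. Let us put the reaction up as drawn, labels and all: `CC(C)[C:3]1=[CH:5][C:10](=[O:2])[C:1](=[O:6])[O:7]1>>CC(C)[C:3]([CH:5]=[C:10]=[O:2])=[O:7].[C-:1]#[O+:6]`. The step drawn here, read from left to right, is a loss of carbon monoxide from a furan-2,3-dione to an alpha-oxoketene.

Let us read the left side slowly. The ring has five atoms, and going round it we meet C3, C5, C10, C1 and O7. C3 carries the isopropyl group and a double bond to C5, and C5 carries the one ring hydrogen. C10 and C1 are bonded to each other, and each holds a carbonyl oxygen: O2 on C10, O6 on C1. O7 closes the ring by bonding to both C1 and C3. We mark C1 on the board, the atom bonded to O7, to C10 and to O6.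

Now the right side. C1 and O6 stand apart as carbon monoxide, and O7-C1 and C1-C10 are the two bonds that break. Of the five ring atoms, C1 alone departs, and the other four stay in one open chain. O7-C3 rises to a double bond, C5-C3 drops to a single bond, and C10-C5 rises to a double bond. O2 stays on C10, and the isopropyl group stays on C3. C1-O6 ends as the bond of the free carbon monoxide.

Three questions now stand on the board: how high is the barrier, how long are the two breaking bonds at the saddle point, and where on the path does that saddle point sit?

The forecaster argued that a link between two carbonyl carbons should be weak, and it expected C1-C10 to stretch furthest. The forecaster thought that O7-C1 should keep some double-bond character from the oxygen lone pair, and it expected that bond to lag and to stretch only slightly. The forecaster reasoned that the opening of the ring and the stability of carbon monoxide should keep the barrier in check. The forecaster expected the product pair to lie somewhat above the ring, and it concluded that the transition state should be central.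

Now we turn to the calculation, and we take the energies up front. What follows is electronic energy at ωB97M-V/def2-TZVP on geometries from B3LYP-D3(BJ)/def2-SVP in the gas phase wherever nothing else is named, with each barrier counted from the reactant at its lowest located minimum. We keep one saddle point and compare several ways of pricing it. With the saddle point and the minima on both sides kept as optimised at B3LYP-D3(BJ)/def2-SVP, the barrier in electronic energy above the reactant at its lowest located minimum in the gas phase comes to 28.4 kcal/mol at B3LYP-D3(BJ)/def2-SVP, 27.3 kcal/mol at B3LYP/6-31G(d), 29.6 kcal/mol at ωB97X-D/6-311+G(d,p), 33.6 kcal/mol at ωB97X-D/def2-SVP and 28.9 kcal/mol at ωB97M-V/def2-TZVP. The blind forecast of 31.0 kcal/mol for the barrier in electronic energy above the reactant at its lowest located minimum at ωB97M-V/def2-TZVP//B3LYP-D3(BJ)/def2-SVP in the gas phase came out 2.1 kcal/mol too high. Across the step as a whole we write down a reaction energy of 15.0 kcal/mol in electronic energy between the separate, relaxed molecules of the two sides at ωB97M-V/def2-TZVP//B3LYP-D3(BJ)/def2-SVP in the gas phase.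

The two breaking bonds come next, and we take the carbon-oxygen bond up first. Our entry for the ring is O7-C1 measuring 1.39 Å at the reactant end of the path. Along the path we arrive at O7-C1 measuring 2.06 Å at the transition state. The forecast of 1.72 Å for O7-C1 came out 0.34 Å too short.

Now the other breaking bond, which joins C1 to C10. Our entry for the ring is C1-C10 measuring 1.56 Å at the reactant end of the path. Along the path we reach C1-C10 measuring 2.07 Å at the transition state. The forecast of 2.05 Å for C1-C10 came out 0.02 Å too short, which counts as a hit.

Lengths are one view of these bonds, and bond orders are another. By bond order is meant the Wiberg bond order in the IAO basis, by charge the IAO charge, at B3LYP-D3(BJ)/def2-SVP. The breaking pair shows an O7-C1 bond order of 0.26 at the transition state and a C1-C10 bond order of 0.37. Three other bonds on our list carry an O7-C3 bond order of 1.59, a C10-C5 bond order of 1.45 and a C1-O6 bond order of 2.38. Next to them we write a C5-C3 bond order of 1.20 and a C10-O2 bond order of 1.94.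

What of the atoms at the breaking bonds? For the ring oxygen we have a charge of -0.32 e on O7 at the reactant end of the path, then a charge of -0.40 e on O7 at the transition state. For the departing carbon we have a charge of 0.47 e on C1 at the reactant end of the path, then a charge of 0.27 e on C1 at the transition state. For its neighbour in the ring we have a charge of 0.30 e on C10 at the reactant end of the path, then a charge of 0.42 e on C10 at the transition state.

What shape has the path? The path has a single stage. And how far have the two breaking bonds come? O7-C1 stands at 75% of its change in bond order at the transition state, and C1-C10 stands at 58% of its change in bond order. Along the path C1-C10 lags behind O7-C1. The forecaster's guess that O7-C1 would lag, with C1-C10 stretching furthest, does not hold. On average the two breaking bonds stand at 66% of their change in bond order at the transition state. On the position of the saddle point, the blind forecast that the transition state would be central does not hold: this is a late transition state.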